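The groups on and next to the reacting atoms can be read straight off the drawing: `C[CH2:9][OH:7].Fc1cccc(C[CH:8]=[O:4])c1>>C[CH:9]=[O:7].Fc1cccc(C[CH2:8][OH:4])c1`.

The step drawn here, read from left to right, is an uncatalysed transfer of two hydrogens from an alcohol to a carbonyl group.

What stands on the carbon that gives up a hydrogen? The alcohol is ethanol, `C[CH2:9][OH:7]`. Its carbon C9 bears a methyl group, the oxygen O7, the hydrogen H9 and one further hydrogen, and O7 carries H7.

What stands on the carbon that takes up a hydrogen? In the aldehyde `[O:4]=[CH:8]Cc1cccc(F)c1`, C8 is double-bonded to O4 and bears one hydrogen and a methylene group. That methylene group links C8 to a benzene ring, which has a fluorine meta to the link.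

Which bonds to hydrogen change? H9 passes from C9 to C8: H9-C9 breaks and H9-C8 forms. H7 passes from O7 to O4: O7-H7 breaks and H7-O4 forms.

What becomes of the two carbon-oxygen bonds? C9-O7 rises to a double bond, and C8-O4 drops to a single bond. The products as drawn are acetaldehyde, `C[CH:9]=[O:7]`, and the alcohol `[OH:4][CH2:8]Cc1cccc(F)c1`. In that alcohol C8 bears the former H9 and a second hydrogen, and O4 bears the former H7.

No structure was relaxed in a solvent model: each such model acts on the gas-phase geometries as they are; every barrier here is an electronic energy at B3LYP-D3(BJ)/def2-SVP; every barrier is taken from the separated molecules.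

This step's barrier is 19.5 kcal/mol in a conductor-like polarizable continuum model of acetonitrile and 18.9 kcal/mol in the SMD (solvation model based on density) continuum model of acetonitrile; the shift with the change of model is -0.6 kcal/mol.

With 249 steps of this class counted, the shifts centre on a median of -0.8 kcal/mol, with eight of ten inside -1.0 kcal/mol to -0.5 kcal/mol; this step, itself counted, lies within that span.

As for a further step of this class, its barrier in the conductor-like model of acetonitrile less 0.8 kcal/mol stands for the one in the SMD model of acetonitrile, plus or minus 0.3 kcal/mol (so far does the span reach from its median); the margin is as wide as the shift scatters in the class and says nothing of a model's accuracy.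

Taking this step as the case, 19.5 kcal/mol less 0.8 kcal/mol is 18.7 kcal/mol, and the calculation in the SMD model of acetonitrile has 18.9 kcal/mol, a distance of 0.2 kcal/mol, inside the margin; with nothing taken off the gap would be 0.6 kcal/mol. On the same geometries the more reliable ωB97M-V/def2-TZVP puts this step's gas-phase barrier 9.6 kcal/mol higher than B3LYP-D3(BJ)/def2-SVP does.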